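Both paths start from the same two molecules, `Clc1ccc([CH:3]=[N+:8]=[N-:7])cc1` and `C[C:1]#[C:9]c1ccoc1`. In the diazo compound, C3 carries a hydrogen and the para-chlorophenyl ring and is joined to N8, which is joined in turn to the terminal nitrogen N7. As drawn, N8 bears the positive formal charge and N7 the negative one. In the alkyne, C1 carries the methyl group and C9 carries the furan ring, and neither alkyne carbon has a hydrogen. On either path the two ends of the diazo unit, C3 and N7, each bond to one alkyne carbon. In both paths C3-N8 drops to a single bond and C1-C9 drops to a double bond, and the outcome is a five-membered ring made up of C1, C9, C3, N8 and N7. The furan ring, the chlorophenyl ring and the methyl group appear unchanged in both products.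

The fork lies in which end meets which alkyne carbon. On path 1, C3-C1 and N7-C9 form, giving `C[C:1]1=[C:9](c2ccoc2)[N:7]=[N:8][C@@H:3]1c1ccc(Cl)cc1`. Here C3 stands next to the carbon with the methyl group, and N7 is bonded to the carbon with the furan ring. On path 2, C3-C9 and N7-C1 form, giving `C[C:1]1=[C:9](c2ccoc2)[C@H:3](c2ccc(Cl)cc2)[N:8]=[N:7]1`. Now C3 stands next to the carbon with the furan ring, and N7 is bonded to the carbon with the methyl group. The two products are isomers, and each has a saturated ring carbon, C3, holding the aryl ring and a hydrogen.

Throughout, bond orders are Wiberg bond orders in the IAO basis, at B3LYP-D3(BJ)/def2-SVP. Three questions stay open. How far have the new bonds come at each transition state? How high is each barrier? And how evenly do the two forming bonds share the change on each path?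

At each transition state the reacting atoms form a ring of five atoms. Take path 1, where C3 meets C1 and N7 meets C9. In the calculation, C3-C1 has covered 29% of the way to its product bond order at the transition state of path 1, and N7-C9 has covered 24% of the way to its product bond order. On path 2 the pairs are C3 with C9 and N7 with C1. For these pairs, C3-C9 has covered 27% of the way to its product bond order at the transition state of path 2, and N7-C1 has covered 27% of the way to its product bond order.

How high do the two transition states lie? For the energies, here the level is ωB97M-V/def2-TZVP//B3LYP-D3(BJ)/def2-SVP in the gas phase, energies are told in electronic energy and a barrier is measured from the separated molecules, save where something else is named. The computed barriers then stand side by side: going from path 1 to path 2 lowers the barrier in electronic energy above the separated molecules at ωB97M-V/def2-TZVP//B3LYP-D3(BJ)/def2-SVP in the gas phase by 1.2 kcal/mol, from 18.5 kcal/mol to 17.3 kcal/mol. Between the two orientations, path 2 is favoured over path 1, of the paths computed.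

What sets the two transition states apart? One question is where each stands along its path, and the calculation places them plainly: the transition state is early in both paths. Measured by the forming bonds, the mean share of their change in bond order that the two forming bonds have made at the transition state of path 1, 27%, and that at the transition state of path 2, 27%, are about the same. How evenly do those two bonds share the change at each saddle point? On this measure, the synchronicity at the transition state of path 1, 0.92, is smaller than that at the transition state of path 2, 1.00.

Do the two isomeric products differ in energy? For the overall step, the reaction energy in electronic energy between the separate, relaxed molecules of the two sides at ωB97M-V/def2-TZVP//B3LYP-D3(BJ)/def2-SVP in the gas phase on path 1, -53.0 kcal/mol, and that on path 2, -53.8 kcal/mol, are about the same. A second reading of the barriers comes from the method used for the geometries: the barrier in electronic energy above the separated molecules at B3LYP-D3(BJ)/def2-SVP in the gas phase on path 1, 15.0 kcal/mol, and that on path 2, 14.0 kcal/mol, are about the same.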